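`C=CC[N+:6](=[CH2:5])[O-:7].COC[CH:1]=[CH2:3]`

The ring of atoms in which the bonds change has five members, C5, N6, O7, C3 and C1, and it draws three of them from one molecule and two from the other: `C=CC[N+:6](=[CH2:5])[O-:7].COC[CH:1]=[CH2:3]>>C=CC[N:6]1[CH2:5][C@@H:1](COC)[CH2:3][O:7]1`. As drawn, from left to right, this step is a 1,3-dipolar cycloaddition of a nitrone to an alkene. The left-hand molecule, `C=CC[N+:6](=[CH2:5])[O-:7]`, is the nitrone: N6 bears a formal positive charge and O7 a formal negative one, C5 is a methylene end double-bonded to N6, and an allyl group stands on N6. The partner, `[CH2:3]=[CH:1]COC`, is allyl methyl ether, an uncharged alkene whose double bond joins C1 to the methylene end C3, with a methoxymethyl group on C1. On the right stands one molecule, `C=CC[N:6]1[CH2:5][C@@H:1](COC)[CH2:3][O:7]1`, an uncharged isoxazolidine: a saturated ring of five atoms in which N6 and O7 are neighbours. Two bonds form. The new bond C5-C1 joins the methylene carbon of the nitrone to the substituted alkene carbon, and the new bond O7-C3 joins the nitrone oxygen to the methylene end of the alkene. C5-N6 drops to a single bond, and C1-C3 drops to a single bond. The formal charges on N6 and O7 are gone on the product side. C1 is drawn in the product as a stereocentre, with one configuration shown. The level is B3LYP-D3(BJ)/def2-SVP in the gas phase, for geometries and harmonic frequencies too; both reaction energies are differences between the separate, relaxed molecules of the two sides, product side less reactant side; throughout this class two molecules become one. This step's reaction energy: -32.4 kcal/mol in electronic energy, -27.8 kcal/mol with zero-point energy; the correction is +4.6 kcal/mol. Every vibration keeps some energy even at absolute zero, its zero-point energy; two molecules end as one, so free motion has turned into further vibrations, and the product side holds more zero-point energy. Taking every class together, over 22,029 computed steps in which two molecules become one, none larger than 28 non-hydrogen atoms, the correction has a median of +4.5 kcal/mol, and four in five lie between +3.4 kcal/mol and +5.6 kcal/mol; a step of an unknown class can go by this: add 4.5 kcal/mol to its electronic reaction energy, give or take 1.1 kcal/mol. That margin comes from the classes counted, most of them cycloadditions, and holds less often outside them. In this class by itself 494 steps are counted: a median correction of +4.2 kcal/mol, with four in five from +3.6 kcal/mol to +4.7 kcal/mol; this step lies inside that range. The class's rule gives a further step's reaction energy with zero-point energy as its electronic reaction energy plus 4.2 kcal/mol, give or take 0.6 kcal/mol, that range's farthest reach from its median; a margin here is on the correction alone, not on the reaction energy's own accuracy. Worked on this step, the rule by the count of molecules gives -27.9 kcal/mol; computed: -27.8 kcal/mol; 0.1 kcal/mol apart, inside the count's margin of 1.1 kcal/mol. Worked with the class's median, -32.4 kcal/mol plus 4.2 kcal/mol comes to -28.2 kcal/mol, 0.4 kcal/mol from the computed -27.8 kcal/mol, inside the class's margin of 0.6 kcal/mol; here the coarser rule comes nearer.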